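`[O:9]=[CH2:4].C[CH2:2][NH:5]N`

The group that varies stands on C4, the carbonyl carbon: one hydrogen in the hydrogen member, `[CH2:4]=[O:9]`, and a methyl group in the methyl member, `C[CH:4]=[O:9]`. The other partner, `C[CH2:2][NH:5]N`, is shared by both members. In it, C2 carries a methyl group and H2, and its neighbour N5 carries H5 and a second nitrogen. The drawn structures fix the bonds that must change. C4-H2 and O9-H5 form, while H2-C2 and H5-N5 break. C2-N5 rises to a double bond, and C4-O9 drops to a single bond. The reacting atoms form a ring of six atoms at the transition state. The varied group therefore sits directly on an atom that gains a bond.

What might a methyl group do at that position? From the structures one would expect the arrival of H2 at C4 to be the decisive event. The forecaster reasoned that a methyl group on C4 would push electron density into the carbonyl and make C4 less electrophilic. It judged that a slightly more basic O9 would help the transfer of H5 by less than that loss at C4. The forecaster argued that the complex of the methyl member would be bound more tightly and would enlarge the barrier counted from it. The forecaster expected the hydrogen member to have the lower barrier, and it guessed a value for the gap.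

Unless something else is named, an energy here is an electronic energy at ωB97M-V/def2-TZVP on geometries from B3LYP-D3(BJ)/def2-SVP in the gas phase, and a barrier is counted from the complex of the two partners. The blind forecast that the hydrogen member would have the lower barrier holds: the barrier in electronic energy above the complex of the two partners at ωB97M-V/def2-TZVP//B3LYP-D3(BJ)/def2-SVP in the gas phase for the hydrogen member, 32.7 kcal/mol, is lower than that for the methyl member, 38.6 kcal/mol. The barrier in electronic energy above the complex of the two partners at ωB97M-V/def2-TZVP//B3LYP-D3(BJ)/def2-SVP in the gas phase of the methyl member lies 5.9 kcal/mol above that of the hydrogen member. As for the size, the blind forecast of 2.5 kcal/mol for the gap by which the hydrogen member would lie below the other, both barriers taken in electronic energy above the complex of the two partners at ωB97M-V/def2-TZVP//B3LYP-D3(BJ)/def2-SVP in the gas phase, came out 3.4 kcal/mol too small.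

How do the reacting bonds stand at each transition state? By bond order is meant the Wiberg bond order in the IAO basis, by charge the IAO charge, at B3LYP-D3(BJ)/def2-SVP. The transition state is central in both members. The group that varies stands on C4. The bond to ask about next is C4-H2. At the transition state of the hydrogen member, C4-H2 is further along than O9-H5, and at the transition state of the methyl member, C4-H2 is further along than O9-H5. At the transition state of the hydrogen member, C4-H2 is further along than H5-N5, and at the transition state of the methyl member, H5-N5 is less advanced than C4-H2.

What of the bond that H2 leaves? H2-C2 and C4-H2 are about equally far along at the transition state of the hydrogen member, and at the transition state of the methyl member, H2-C2 and C4-H2 are about equally far along.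

That leaves the path of H5 from nitrogen to oxygen. At the transition state of the hydrogen member, H5-N5 and O9-H5 are about equally far along, and H5-N5 and O9-H5 are about equally far along at the transition state of the methyl member.

Do the two members differ at the reacting atoms? The two members are about the same in the share of its change in bond order that C4-H2 has made, the share of its change in bond order that O9-H5 has made, the share of its change in bond order that H2-C2 has made, the share of its change in bond order that H5-N5 has made, the charge on H2, the charge on C2, the charge on N5, the charge on H5 and the charge on O9, all at the transition state. Turning to the atom that bears the varied group, the charge on C4 at the transition state of the hydrogen member, -0.05 e, is more negative than that at the transition state of the methyl member, 0.09 e.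

Where does the step end? The reaction energy in electronic energy between the minima at the two ends of the path at ωB97M-V/def2-TZVP//B3LYP-D3(BJ)/def2-SVP in the gas phase for the methyl member, -3.2 kcal/mol, is higher than that for the hydrogen member, -10.2 kcal/mol.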